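How much does the barrier of this one step depend on the level of theory we pick?

Start with the drawing, before any energy: `[CH2:9]=[CH:7][CH:5]=[CH2:3].C/[N:4]=[CH:2]/c1cccc(F)c1>>C[N:4]1[CH2:3][CH:5]=[CH:7][CH2:9][C@H:2]1c1cccc(F)c1`. C2 carries a phenyl ring with a fluorine on it, plus one hydrogen, and N4 carries a methyl group. On the other partner, C3 and C9 are plain methylene ends, and C5 and C7 between them each carry one hydrogen. Two new bonds form, C9-C2 and C3-N4, and a six-membered ring closes in the product. C2-N4 drops to a single bond, C7-C5 rises to a double bond, and C9-C7 and C5-C3 drop to single bonds.

As drawn, from left to right, this step is a hetero-Diels-Alder reaction of a diene with a heterodienophile.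

At the saddle point the reacting atoms form a ring of six atoms, and its shape is exo. That saddle point and the minima on both sides were optimised at B3LYP-D3(BJ)/def2-SVP, and every other level is a single point on those structures. So what does each level give for the climb, and how far from the reference does each one lie?

Before any number, here is the setting, unless another is named: electronic energy, B3LYP-D3(BJ)/def2-SVP, the gas phase, with a barrier measured from the separated molecules. The reference is a barrier of 16.1 kcal/mol at B3LYP-D3(BJ)/def2-SVP in the gas phase, in electronic energy, above the separated molecules. The first single point brings a barrier of 26.9 kcal/mol at B3LYP/6-31G(d)//B3LYP-D3(BJ)/def2-SVP in the gas phase, in electronic energy, above the separated molecules. The next in the series brings a barrier of 16.6 kcal/mol at B3LYP-D3(BJ)/6-31G(d)//B3LYP-D3(BJ)/def2-SVP in the gas phase, in electronic energy, above the separated molecules. A change of basis set gives a barrier of 19.9 kcal/mol at B3LYP-D3(BJ)/def2-TZVP//B3LYP-D3(BJ)/def2-SVP in the gas phase, in electronic energy, above the separated molecules. A different functional then enters with a barrier of 13.9 kcal/mol at PBE0-D3(BJ)/def2-SVP//B3LYP-D3(BJ)/def2-SVP in the gas phase, in electronic energy, above the separated molecules.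

Now turn to the product side, with the levels in the same order. The reference there is a -30.3 kcal/mol reaction energy at B3LYP-D3(BJ)/def2-SVP in the gas phase, in electronic energy, between the separate, relaxed molecules of the two sides. The first single point brings a -19.7 kcal/mol reaction energy at B3LYP/6-31G(d)//B3LYP-D3(BJ)/def2-SVP in the gas phase, in electronic energy, between the separate, relaxed molecules of the two sides. Next comes a -29.2 kcal/mol reaction energy at B3LYP-D3(BJ)/6-31G(d)//B3LYP-D3(BJ)/def2-SVP in the gas phase, in electronic energy, between the separate, relaxed molecules of the two sides. The change of basis set gives a -22.9 kcal/mol reaction energy at B3LYP-D3(BJ)/def2-TZVP//B3LYP-D3(BJ)/def2-SVP in the gas phase, in electronic energy, between the separate, relaxed molecules of the two sides. The different functional closes the series with a -40.2 kcal/mol reaction energy at PBE0-D3(BJ)/def2-SVP//B3LYP-D3(BJ)/def2-SVP in the gas phase, in electronic energy, between the separate, relaxed molecules of the two sides.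

Back to the saddle point, and to the distance of each level from the reference. Take the first single point again: with B3LYP-D3(BJ)/def2-SVP as the reference, B3LYP/6-31G(d)//B3LYP-D3(BJ)/def2-SVP gives a barrier, counted from the separated molecules, that is 10.8 kcal/mol higher, in electronic energy in the gas phase. For the next in the series, with B3LYP-D3(BJ)/def2-SVP as the reference, B3LYP-D3(BJ)/6-31G(d)//B3LYP-D3(BJ)/def2-SVP moves the barrier, counted from the separated molecules, by no more than 0.5 kcal/mol, in electronic energy in the gas phase: the two values count as about the same. For the change of basis set, with B3LYP-D3(BJ)/def2-SVP as the reference, B3LYP-D3(BJ)/def2-TZVP//B3LYP-D3(BJ)/def2-SVP gives a barrier, counted from the separated molecules, that is 3.8 kcal/mol higher, in electronic energy in the gas phase. Finally, for the different functional, with B3LYP-D3(BJ)/def2-SVP as the reference, PBE0-D3(BJ)/def2-SVP//B3LYP-D3(BJ)/def2-SVP gives a barrier, counted from the separated molecules, that is 2.2 kcal/mol lower, in electronic energy in the gas phase. Outside that comparison, ωB97M-V/def2-TZVP, which benchmarks usually find more accurate, gives this step a barrier of 23.1 kcal/mol and a reaction energy of -32.1 kcal/mol on the same geometries.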